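What could the forecaster see, and what not? It saw the two drawn reactants, the product, the list of bonds that change and the level of theory; it saw no energy, no length and no bond order. The reaction is `[H]/[N:9]=[C:7](\C)[C:1]1(N)C[CH:8]1C.[H][H]>>C/[C:7]([NH2:9])=[C:1](/N)C[CH2:8]C`. To fix the names, partner A is `[H][H]`, which bears Ha and Hb, and partner B is `[H]/[N:9]=[C:7](\C)[C:1]1(N)C[CH:8]1C`, which bears C1, C7, C8 and N9. As drawn, partner B holds a three-membered carbon ring, and C1 of that ring bears an amino group and the imine carbon C7. The bonds C8-Ha and N9-Hb form, while Hb-Ha and C8-C1 break. The reacting atoms N9, C7, C1, C8, Ha and Hb make up a ring of six atoms at the transition state.

From these structures the forecaster reasoned that adding dihydrogen to an uncatalysed organic framework should be costly, since it thought the bond between the two hydrogens strong and nonpolar. It expected poor overlap in the hydrogen part of the cyclic array. The forecaster argued that opening the small ring should give some of that cost back. It also reasoned that the cyclic arrangement would let N9 and C8 take their hydrogens in a single motion. It still expected that dihydrogen would have to be stretched before either new bond counted for anything. For the geometry, the forecaster pictured C8-C1 stretched but still partly intact, and it expected C8-Ha to be long yet. The forecaster judged bond making and bond breaking to be comparably advanced, so it expected a saddle point near the middle of the path.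

What has to be known first is where the atoms stand at the saddle point. Is it a true saddle point at all? The optimised structure has a single imaginary frequency of 1093i cm-1. How far apart are the two ring carbons there? They start from a C8-C1 distance of 1.53 Å at the reactant end of the path, and the saddle point shows a C8-C1 distance of 2.18 Å at the transition state. The forecast of 2.05 Å for C8-C1 was 0.13 Å too short, which counts as a hit. And the new bond at C8? The same geometry has a C8-Ha distance of 1.57 Å. On this length, the forecast of 1.55 Å for C8-Ha was 0.02 Å too short, which counts as a hit. The two remaining distances are an Hb-Ha distance of 0.96 Å and an N9-Hb distance of 1.64 Å.

Distances alone do not say how much of each bond is left, and a scale is needed: charges are IAO charges and bond orders are Wiberg bond orders in the IAO basis, at B3LYP-D3(BJ)/def2-SVP. On that scale, C8-C1 has made 73% of its change in bond order at the transition state, whereas C8-Ha has made 41% of its change in bond order. For the two bonds of Hb, Hb-Ha has made 44% of its change in bond order, and N9-Hb has made 31% of its change in bond order. On average, then, bond breaking runs ahead of bond making, where the forecaster had judged the two comparably advanced. As a summary of all four, the four forming and breaking bonds have made 47% of their change in bond order on average. Concerning the place of the saddle point on the path: the blind forecast that the transition state would be central holds: this is a central transition state.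

How much does it cost to bring each partner into this shape? An energy needs its convention before it means anything: the level is ωB97M-V/def2-TZVP//B3LYP-D3(BJ)/def2-SVP in the gas phase and the energies are given in electronic energy, unless something else is named; a barrier is counted from the complex of the two partners. Splitting the saddle point into its two deformed molecules shows that the electronic distortion energy of partner B at B3LYP-D3(BJ)/def2-SVP in the gas phase, 46.3 kcal/mol, is larger than that of partner A, 11.1 kcal/mol. Set against this stands an electronic interaction energy of -13.0 kcal/mol between the two distorted partners at the transition state at B3LYP-D3(BJ)/def2-SVP in the gas phase.

What is left to ask is the height of the climb itself and how it depends on the method. The answer is that with the saddle point and the minima on both sides kept as optimised at B3LYP-D3(BJ)/def2-SVP, the barrier in electronic energy above the complex of the two partners in the gas phase comes to 46.6 kcal/mol at B3LYP-D3(BJ)/def2-SVP, 59.7 kcal/mol at M06-2X/def2-TZVP and 58.6 kcal/mol at ωB97M-V/def2-TZVP. The blind forecast of 50.0 kcal/mol for the barrier in electronic energy above the complex of the two partners at ωB97M-V/def2-TZVP//B3LYP-D3(BJ)/def2-SVP in the gas phase was 8.6 kcal/mol too low.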